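The forecaster could see the two reactants, the bonds that change, the level, the medium and what was asked; it could see no number of the calculation. The reaction as drawn is `[Cl:8][c:4]1nc2c(Cl)cccc2cc1[C@@H]1SC(N(C(C)=O)c2c(C)cccc2)=NN1C(=O)C.c1[c:9]([O-:7])ccc(c1)F>>c1(C)c(N(C2S[C@H](N(N=2)C(=O)C)c2[c:4]([O:7][c:9]3ccc(cc3)F)nc3c(cccc3c2)Cl)C(=O)C)cccc1.[Cl-:8]`. As drawn, the step is an attack of an anionic nucleophile at an aromatic carbon that bears a halogen. In the substrate, C4 stands in a six-membered ring beside the ring nitrogen and bears Cl8. The neighbouring ring carbon bears a five-membered ring with one sulfur and two nitrogens. In the 4-fluorophenoxide, O7 carries the negative charge and is bonded to the ring carbon C9. Two changes are drawn: the C4-O7 bond forms and the C4-Cl8 bond breaks, and chloride leaves.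

The forecaster expected the anion and the neutral substrate to bind tightly to each other in the gas phase, and it thought this binding would count against the barrier. The forecaster reasoned that the ring nitrogen next to C4 would carry much of the developing negative charge. The 4-fluorophenoxide should be a fairly weak nucleophile. Its approach should be hindered by the ring on the neighbouring carbon, which would have to twist. The forecaster concluded that the lost binding, the disturbed aromatic ring and the twist would build the barrier, and that the ring nitrogen would offset part of it. The forecaster judged chloride a good leaving group and expected C4-Cl8 to be clearly stretched at the transition state. The forecaster pictured C4-O7 there as partly formed and clearly longer than in the product.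

Structures and energies were taken from a neural network potential named OrbMol v2. Throughout, barriers count from the partners' complex, in gas-phase free energy (298 K, 1 atm, low modes after Grimme). For the attack on C4, the computation shows a 9.4 kcal/mol barrier. The blind forecast of 16.0 kcal/mol for the barrier turned out 6.6 kcal/mol too high. The step as a whole comes with a reaction energy that comes to -27.0 kcal/mol between the minima at either end, where the products lie together as one complex. The barrier starts from one arrangement and conformer of the partners, and a lower one is not ruled out.

The bonds come next. GFN2-xTB supplied charges and Wiberg bond orders. At C4 the two changing bonds show a bond order of 0.42 for C4-O7 in the transition structure and a bond order of 0.89 for C4-Cl8. The bond from the oxygen to its ring shows a bond order of 1.19 for C9-O7. The forming bond stands as C4-O7 at 1.86 Å at the saddle. The guess of 1.82 Å for C4-O7 came out 0.04 Å too short. The finished bond shows C4-O7 of length 1.35 Å at the product end of the path. For the bond to chlorine, the two lengths are C4-Cl8 at 1.75 Å at the reactant end and C4-Cl8 at 1.80 Å at the transition state. The forecast of 2.08 Å for C4-Cl8 came out 0.28 Å too long. The potential aims to copy ωB97M-V in def2-TZVPD. A shift fitted to DFT on similar steps lowered the energy of the saddle point by three tenths of a kcal/mol.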